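In the diene `COC(=O)[C:9]1=[CH:3][CH:4]=[CH:7]C1` the ester group is attached to C9, one terminus of the diene, and a ring methylene group links C9 to C7, the other terminus. C3 and C4 lie between them and carry only hydrogen. The partner `[O:5]=[CH:1]c1ncco1` is an aldehyde whose carbonyl carbon C1 is attached to an oxazole ring, at the ring carbon between oxygen and nitrogen. The reaction as drawn is `COC(=O)[C:9]1=[CH:3][CH:4]=[CH:7]C1.c1coc([CH:1]=[O:5])n1>>COC(=O)[C@@:9]12C[C@@H:7]([CH:4]=[CH:3]1)[O:5][C@H:1]2c1ncco1`. Two bonds form, C9-C1 and C7-O5. C1-O5, C9-C3 and C4-C7 each drop to a single bond, and C3-C4 rises to a double bond. The step drawn here, read from left to right, is a hetero-Diels-Alder reaction of a diene with a heterodienophile. At the transition state the reacting atoms form a ring of six atoms, and the shape is endo.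

The forecaster reasoned that a carbonyl group would be a poorer dienophile than an alkene, given a strong carbon-oxygen pi bond. It thought the oxazole ring should make the aldehyde a reasonable partner. The forecaster argued that the ester on C9 should raise the barrier somewhat, since it would draw electron density from the diene. The forecaster expected the reaction to be downhill, since two sigma bonds would replace two pi bonds. It expected the strong carbonyl pi bond and the lost conjugation of ester and aldehyde to trim that gain.

How high is the barrier, then? What follows is electronic energy at ωB97M-V/def2-TZVP on geometries from B3LYP-D3(BJ)/def2-SVP in the gas phase, with each barrier counted from the separated molecules, wherever nothing else is named. The calculation arrives at a barrier of 16.9 kcal/mol at ωB97M-V/def2-TZVP//B3LYP-D3(BJ)/def2-SVP in the gas phase, in electronic energy, above the separated molecules. Concerning that climb, the blind forecast of 23.0 kcal/mol for the barrier in electronic energy above the separated molecules at ωB97M-V/def2-TZVP//B3LYP-D3(BJ)/def2-SVP in the gas phase came out 6.1 kcal/mol too high.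

The zero of that count is a choice. The two partners also form a complex at the reactant end of the path, and from it the same saddle point stands at a barrier of 25.2 kcal/mol at ωB97M-V/def2-TZVP//B3LYP-D3(BJ)/def2-SVP in the gas phase, in electronic energy, above the complex of the two partners. The two zeros can also be set against each other on the level that supplied the geometries. Counted from the complex of the two partners the barrier in electronic energy at B3LYP-D3(BJ)/def2-SVP in the gas phase is 11.5 kcal/mol higher than counted from the separated molecules. The depth of the complex is no sharp number here: in a double-zeta basis close partners borrow each other's basis functions, and that lowers both the complex and the transition state by a few kcal/mol against the separated molecules.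

The method is the next thing to vary, with the structures held fixed. Level after level on the same structures (the saddle point and the minima on both sides, from B3LYP-D3(BJ)/def2-SVP), the barrier in electronic energy above the separated molecules in the gas phase reads 13.5 kcal/mol at B3LYP-D3(BJ)/def2-SVP, 15.9 kcal/mol at M06-2X/6-311+G(d,p), 10.3 kcal/mol at PBE0-D3(BJ)/def2-SVP, 16.0 kcal/mol at ωB97X-D/def2-SVP and 16.9 kcal/mol at ωB97M-V/def2-TZVP. Read as a shift, going from B3LYP-D3(BJ)/def2-SVP to M06-2X/6-311+G(d,p)//B3LYP-D3(BJ)/def2-SVP, in electronic energy in the gas phase, raises the barrier, counted from the separated molecules, by 2.4 kcal/mol. In the same way, going from B3LYP-D3(BJ)/def2-SVP to ωB97X-D/def2-SVP//B3LYP-D3(BJ)/def2-SVP, in electronic energy in the gas phase, raises the barrier, counted from the separated molecules, by 2.5 kcal/mol. In the other direction, going from B3LYP-D3(BJ)/def2-SVP to PBE0-D3(BJ)/def2-SVP//B3LYP-D3(BJ)/def2-SVP, in electronic energy in the gas phase, lowers the barrier, counted from the separated molecules, by 3.2 kcal/mol.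

Four continuum treatments of the medium come last. The barrier, counted from the separated molecules, rises by 1.5 kcal/mol on the way from the gas phase into a conductor-like polarizable continuum model of acetonitrile, at B3LYP-D3(BJ)/def2-SVP, in electronic energy. Next, the barrier, counted from the separated molecules, rises by 1.6 kcal/mol on the way from the gas phase into the SMD (solvation model based on density) continuum model of acetonitrile, at B3LYP-D3(BJ)/def2-SVP, in electronic energy. Then the barrier, counted from the separated molecules, moves by 0.8 kcal/mol on the way from the gas phase into a conductor-like polarizable continuum model of toluene, at B3LYP-D3(BJ)/def2-SVP, in electronic energy: the two values count as about the same. Finally, the barrier, counted from the separated molecules, rises by 1.6 kcal/mol on the way from the gas phase into the SMD (solvation model based on density) continuum model of toluene, at B3LYP-D3(BJ)/def2-SVP, in electronic energy.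

Where the step leads is the remaining question. The step has a reaction energy of -9.6 kcal/mol at ωB97M-V/def2-TZVP//B3LYP-D3(BJ)/def2-SVP in the gas phase, in electronic energy, between the separate, relaxed molecules of the two sides. The blind forecast of -13.0 kcal/mol for the reaction energy in electronic energy between the separate, relaxed molecules of the two sides at ωB97M-V/def2-TZVP//B3LYP-D3(BJ)/def2-SVP in the gas phase came out 3.4 kcal/mol too low. The path shows a reaction energy of -1.0 kcal/mol at ωB97M-V/def2-TZVP//B3LYP-D3(BJ)/def2-SVP in the gas phase, in electronic energy, between the minima at the two ends of the path. The path also shows a reaction energy of 7.0 kcal/mol at B3LYP-D3(BJ)/def2-SVP in the gas phase, in electronic energy, between the minima at the two ends of the path.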